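In the step discussed here, `[CH2:9]=[NH+:5][CH2-:3].CC(C)(C)C[C:8]#[CH:2]>>CC(C)(C)C[C:8]1=[CH:2][CH2:9][NH:5][CH2:3]1`, the groups on the reacting atoms can be read straight from the drawing. In `[CH2:9]=[NH+:5][CH2-:3]`, C9 and C3 are both methylene ends attached to N5, which bears one hydrogen and a formal positive charge. C9 is drawn double to N5, while C3, with a formal negative charge, is drawn single to N5. In `CC(C)(C)C[C:8]#[CH:2]`, C2 is the terminal alkyne carbon and bears one hydrogen. C8 carries the one carbon substituent of the step, a methylene group leading on to a tert-butyl group.

Two bonds form, C9-C2 and C3-C8. Each joins a methylene end to an alkyne carbon, so C8 with its substituent is bonded to C3, and C2 with its hydrogen is bonded to C9. C9-N5 drops to a single bond. C2-C8 is drawn triple on the left of the arrow and double on the right. The product `CC(C)(C)CC1=CCNC1` is drawn as a five-membered ring with one ring double bond, and its nitrogen carries one hydrogen and a zero formal charge. The drawing leaves the timing of these changes open.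

As drawn, from left to right, this step is a 1,3-dipolar cycloaddition of an azomethine ylide to an alkyne.

Here the level is B3LYP-D3(BJ)/def2-SVP in the gas phase, energies are told in electronic energy and a barrier is measured from the complex of the two partners, save where something else is named. Bond orders are Wiberg bond orders in the IAO basis.

The atoms to watch are C9 and C2 on one side and C3 and C8 on the other: once 25% of the stretch of the path in which the bonds change lies behind, the electronic energy at B3LYP-D3(BJ)/def2-SVP in the gas phase has come to 4.0 kcal/mol above the complex of the two partners; C9-C2 measures 2.52 Å (bond order 0.19), C3-C8 measures 2.54 Å (0.18). Where does the transition state lie? The transition state is reached at 28% of the stretch of the path in which the bonds change. In the calculation, the climb to that saddle point comes out as a 4.0 kcal/mol barrier at B3LYP-D3(BJ)/def2-SVP in the gas phase, in electronic energy, above the complex of the two partners. Beside it stands a 4.9 kcal/mol barrier at ωB97M-V/def2-TZVP//B3LYP-D3(BJ)/def2-SVP in the gas phase, in electronic energy, above the complex of the two partners.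

How far have the forming bonds come at that saddle point, judged by their bond orders? The two forming bonds have made 19% of their change in bond order at the transition state, on average: by that measure (under 40% early, over 60% late) it is early; where it lies on the way, in per cent of the stretch, is another measure. Is either of the two new bonds in front there? C9-C2 and C3-C8 are about equally far along at the transition state.

The path has a single stage. Do C9-C2 and C3-C8 change together, or one after the other? Along the path C9-C2 and C3-C8 change together. On the same stretch, C9-C2 reaches half of its change at 50% of the stretch of the path in which the bonds change, and C3-C8 reaches half of its change at 52% of that stretch.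

Next on the path come C9-C2 and C3-C8 again: once 96% of the stretch of the path in which the bonds change lies behind, the electronic energy at B3LYP-D3(BJ)/def2-SVP in the gas phase has come to 59.4 kcal/mol below the complex of the two partners; C9-C2 measures 1.65 Å (bond order 0.95), C3-C8 measures 1.67 Å (0.93). At 96% of that stretch the path is not yet at its end: the energy there lies 16.1 kcal/mol above the minimum at the product end of the path. The step as a whole carries a -75.5 kcal/mol reaction energy at B3LYP-D3(BJ)/def2-SVP in the gas phase, in electronic energy, between the minima at the two ends of the path.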